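On first seeing the structures, the forecaster thought of a methanol addition over the imine fused with a shift of the carboxamide group to the neighbouring carbon. The forecaster reasoned that so many bond changes bundled into one event could not all be well aligned. It reasoned that nothing besides the two reactants was there to shuttle the proton, so the barrier should be high. The forecaster expected the conversion of an imine and an alcohol into an amine and an ether to release some energy. The forecaster judged that a high barrier set against that release should give a central transition state. For the proton, the forecaster pictured a roughly symmetric relay. It expected the nitrogen-hydrogen distance to be somewhat longer than the stretched oxygen-hydrogen distance, because it mistakenly thought nitrogen the weaker acceptor of the pair, though an imine nitrogen is in fact more basic than an alcohol oxygen.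

Now my own reading of the drawn structures, for later. The reactants are `[H]/[N:2]=[CH:4]/[CH:6](C)[C:5](N)=O` and `C[OH:9]`, and the product is the single molecule `C[O:9][CH:6](C)[CH:4]([NH2:2])[C:5](N)=O`. In the reactant C5, the carboxamide carbon, is bonded to C6, which also bears a methyl group. In the product C5 is bonded to C4. So C4-C5 forms and C6-C5 breaks. Methanol supplies the other changes: C6-O9 forms, N2-H9 forms, and O9-H9 breaks. The imine double bond C4-N2 drops to a single bond. The reacting atoms N2, C4, C5, C6, O9 and H9 make a ring of six atoms at the transition state.

What does the saddle point look like? The geometry there has 1.79 Å for C4-C5 and 2.21 Å for C6-O9 and 1.61 Å for N2-H9 and 2.26 Å for C6-C5 and 1.04 Å for O9-H9 at the transition state. A note on terms before going on: by bond order is meant the Wiberg bond order in the IAO basis, by charge the IAO charge, at B3LYP-D3(BJ)/def2-SVP on the data set's geometries. The migrating carbon comes with a C4-C5 bond order of 0.56 at the transition state and a C6-C5 bond order of 0.17. On how far each of these has changed: C6-C5 has made 81% of its change in bond order, and C4-C5 has made 60% of its change in bond order. The methanol side is next: C6-O9 has made 26% of its change in bond order, N2-H9 has made 27% of its change in bond order, and O9-H9 has made 28% of its change in bond order. Setting the carbon shift beside the oxygen attack: C6-C5 is further along than C6-O9 at the transition state. The former imine bond shows a C4-N2 bond order of 1.25 at the transition state. The charges give N2 with a charge of -0.70 e and C5 with a charge of 0.41 e. Over the whole set, on average the several forming and breaking bonds stand at 44% of their change in bond order, and the calculation gives a synchronicity of 0.70 at the transition state.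

How high is all this? The convention for the energies: barriers are counted from the separate reactants, each as the data set optimised it on its own; unless something else is named they are given in electronic energy, in the gas phase, at B3LYP-D3/TZVP. The saddle point and the energies, at B3LYP-D3/TZVP, come from the RGD1 data set, which assigned the saddle point to this reaction with a trained classifier and reports no path followed from it at a DFT level; ours, on the data set's geometries, are the bond orders and charges, at B3LYP-D3(BJ)/def2-SVP. The calculation gives a barrier in electronic energy at B3LYP-D3/TZVP in the gas phase (above the separate reactants, each as the data set optimised it on its own) that comes to 58.0 kcal/mol. For the two sides it gives a -14.8 kcal/mol reaction energy in electronic energy at B3LYP-D3/TZVP in the gas phase (between the molecules of the two sides, each as the data set optimised it on its own). The way back has a reverse barrier in electronic energy at B3LYP-D3/TZVP in the gas phase (above the product as the data set optimised it on its own) that comes to 72.8 kcal/mol.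

Now the verdicts, item by item. On the barrier: the blind forecast of 56.0 kcal/mol for the barrier in electronic energy at B3LYP-D3/TZVP in the gas phase (above the separate reactants, each as the data set optimised it on its own) was 2.0 kcal/mol too low, which counts as a hit. On the position of the transition state: the blind forecast that the transition state would be central holds: this is a central transition state. On the breaking bond of the proton relay: the blind forecast of 1.19 Å for O9-H9 at the transition state was 0.15 Å too long, which counts as a hit. On the forming one: the forecast of 1.27 Å for N2-H9 was 0.34 Å too short.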